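`Cn1cnnc1Sc1ccc([CH:2]=[O:1])o1.[IrH+:6]1<-2<-3<-4<-5(<-[c]6([c]2(C)[c]5(C)[c]4([c-]63C)C)C)<-[NH2:5]CC[N:7]1S(c1ccc(C)cc1)(=O)=O`

Let us begin with what stays the same: on both sides of the step the furan keeps its sulfur bridge to the methyl triazole, and N7 keeps its sulfonyl group and its place on iridium. Here is the step on the board: `Cn1cnnc1Sc1ccc([CH:2]=[O:1])o1.[IrH+:6]1<-2<-3<-4<-5(<-[c]6([c]2(C)[c]5(C)[c]4([c-]63C)C)C)<-[NH2:5]CC[N:7]1S(c1ccc(C)cc1)(=O)=O>>Cn1cnnc1Sc1ccc([CH2:2][OH:1])o1.[Ir+:6]<-1<-2<-3<-45([N:7](CC[NH:5]5)S(c5ccc(C)cc5)(=O)=O)<-[c]5(C)[c-]1([c]2([c]4([c]53C)C)C)C`. An arrow in the drawing shows a ligand atom that lends electrons to the metal, and arrows from neighbouring carbons stand together for one side-on hold. In the starting complex Ir6 carries pentamethylcyclopentadienyl and a tosylated ethylenediamine. The metal also carries H6, N5 carries H5, and C2 with O1 makes up the aldehyde on the furan. The drawing shows a transfer of two hydrogens, one from iridium and one from nitrogen, to a carbonyl group. By the drawing, C2-H6 and O1-H5 form, and Ir6-H6 and N5-H5 break. Both energies and geometries were produced by the neural network potential OrbMol v2. The whole is neutral, as the charges drawn on the metal and on its ring cancel. The two drawn molecules lie together as a single complex at the start and at the end. In the arrangement computed, the aromatic ring on C2 points away from the ring ligand of Ir6.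

The forecaster had the structures, the type of step, the method and a remark on the start, and no number. The forecaster took the hydride on Ir6 as strongly hydridic, with the methylated ring ligand a powerful donor and N7 only a modest one. Coordination and the nearby sulfonyl group seemed to acidify N5-H5, which ought to hold O1 in a hydrogen bond from the outset and pre-organise the cyclic arrangement of Ir6, H6, C2, O1, H5 and N5. The electron-rich furan with its sulfur substituent looked set to dull the aldehyde a little, though the electron-poor triazole on sulfur gave some of that back, and an aldehyde demanded little room. With the gas phase offering no outside help for charge separation at the saddle point, the N5-H5 to O1 contact had to supply it internally, and the forecaster had hydride transfer leading, proton transfer lagging and a modest barrier from the starting complex. The step looked level or mildly uphill, as it forms an electron-poor amido complex, and the forecaster mistakenly took this to place the saddle point central to slightly early, though by Hammond's postulate an uphill step leans late. The forecaster's placing left C2-H6 long and Ir6-H6 only mildly stretched, metal-hydride bonds being long and soft.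

Now we follow H6 and H5 along the path. Ir6-H6 is 1.60 Å in the first minimum and 1.93 Å at the saddle, and N5-H5 is 1.02 Å in the first minimum and 1.18 Å at the saddle point. C2-H6 runs from 1.21 Å at the transition state to 1.09 Å in the second minimum, and O1-H5 is 0.97 Å in the second minimum. The hydride still bridges metal and carbon at the saddle point, nearer to carbon, while the proton is on the move. No length is given for O1-H5 at the saddle, where the method is less sure. Let us hold the forecast up against these lengths. The forecast of 1.65 Å for C2-H6 at the transition state lay 0.44 Å too long. The guess for Ir6-H6 in the transition state, 1.72 Å, proved 0.21 Å too short. Then we look at the frame around the travelling hydrogens. The angle Ir6-H6-C2 measures 140° at the transition state. In the first minimum O1-C2 is 1.21 Å, at the transition state 1.33 Å, in the second minimum 1.42 Å. Ir6-N5 is 2.09 Å at the transition state, against 2.14 Å in the first minimum and 1.93 Å in the second minimum, and Ir6-N7 is 2.11 Å in the first minimum, 2.07 Å in the transition state and 2.05 Å in the second minimum.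

OrbMol v2 aims to copy ωB97M-V/def2-TZVPD; a small network trained at that level on similar steps corrected the electronic energies. Last come the energies on our board. Counting starts at the first minimum, in gas-phase electronic energy. The step has to climb an 18.4 kcal/mol barrier. The start is one located arrangement of the partners, in one conformer, which need not be the lowest. Now we set the forecast beside it. The guess for the barrier, 10.0 kcal/mol, came out 8.4 kcal/mol too low. The end lies at -0.6 kcal/mol against the start, which counts as level. Electronic energies include no zero-point energy, while a hydrogen moves in this step. The earlier and later steps of the cycle were not calculated.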